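`COC(=O)c1ccc(/[N:8]=[CH:3]/[C:2](C(=O)OC)=[N+:9]=[N-:4])cc1`

Reading the drawing outward from the reacting atoms, N8 carries a benzene ring with a methyl ester group para to it, C3 carries one hydrogen, and C2 carries a second methyl ester group. The step as drawn is `COC(=O)c1ccc(/[N:8]=[CH:3]/[C:2](C(=O)OC)=[N+:9]=[N-:4])cc1>>COC(=O)c1ccc(-[n:8]2[cH:3][c:2](C(=O)OC)[n:9][n:4]2)cc1`. As drawn, from left to right, this step is a ring closure of an alpha-diazoimine to a 1,2,3-triazole. The reactant `COC(=O)[C:2](/[CH:3]=[N:8]/c1ccc(C(=O)OC)cc1)=[N+:9]=[N-:4]` is an open chain across its reacting atoms. N8 and C3 are joined by the double bond of the imine, and N8 bears no hydrogen. C3 is bonded to C2, the carbon of the diazo group, and that group runs from C2 through N9 to N4. In the drawing N9 bears a formal plus charge and N4 a formal minus charge, and N4 is bonded to N9 alone. N8 and N4 are the two ends of the chain N8, C3, C2, N9, N4. The product `COC(=O)c1ccc(-[n:8]2[cH:3][c:2](C(=O)OC)[n:9][n:4]2)cc1` is a neutral triazole with the same atoms as the reactant. Its ring has five members, three nitrogens and two carbons. One bond is new, N8-N4, and it closes the ring. No atom leaves, and no bond between the labelled atoms is lost. Both formal charges are gone from the drawing. Drawing the ring with alternating single and double bonds, C3-C2 rises to a double bond, and N8-C3 and C2-N9 each drop to a single bond. N8 is now the ring nitrogen bearing the benzene ring, and N4 stands between N8 and N9. C2 is the ring carbon bearing the ester group, and C3 is the ring carbon bearing the hydrogen. The ring atoms N4 and N9 carry no substituent. The comparison is of electronic energies in the gas phase; each reaction energy is taken between the reactant and the product, each at its lowest located minimum; both levels are run on one set of geometries, from B3LYP-D3(BJ)/def2-SVP. At B3LYP-D3(BJ)/def2-SVP this step's reaction energy is -13.0 kcal/mol; at ωB97M-V/def2-TZVP it is -17.6 kcal/mol, a shift of -4.6 kcal/mol. For this class (92 counted steps), the same change of level shifts the reaction energy by -4.5 kcal/mol in the median, by -5.7 kcal/mol to -3.9 kcal/mol in eight of ten; this step is among those counted and lies inside that span. For a further step of this class, the reaction energy at ωB97M-V/def2-TZVP is estimated as the one at B3LYP-D3(BJ)/def2-SVP less 4.5 kcal/mol; 1.2 kcal/mol is the margin, that span's farthest reach from its median; that margin is on the change of level alone. Applied to this step, the rule turns -13.0 kcal/mol into -17.5 kcal/mol (less 4.5 kcal/mol); the calculation at ωB97M-V/def2-TZVP has -17.6 kcal/mol, 0.1 kcal/mol away, inside the margin.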